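`CC[S@@:8](=O)[O:2][C:9](C)(C)[C:4]#[CH:6]>>CC[S@:8](=O)([CH:6]=[C:4]=[C:9](C)C)=[O:2]`

`COC[S@@:8](=O)[O:2][C:9](C)(C)[C:4]#[CH:6]>>COC[S@:8](=O)([CH:6]=[C:4]=[C:9](C)C)=[O:2]`

As drawn, from left to right, either reaction is a [2,3] rearrangement of a propargyl sulfinate to an allenyl sulfone.

Both reactions start from the same core: a sulfinate ester whose sulfur, S8, is joined through O2 to the tertiary carbon C9. C9 carries two methyl groups and the alkyne carbons C4 and C6, and C6 is the alkyne end with its hydrogen. S8 also has a second oxygen, double-bonded and unlabelled. In both reactions C6-S8 forms and C9-O2 breaks, and at the transition state the reacting atoms S8, O2, C9, C4 and C6 form a ring of five atoms. C6-C4 is a triple bond in the reactant and a double bond in the product. C4-C9 and O2-S8 are single in the reactant and double in the product. The one change is the group on S8. In the ethyl member it is an ethyl group: a methylene on S8, then a methyl. In the methoxymethyl member it is a methoxymethyl group: a methylene on S8, then an ether oxygen, then a methyl. The group therefore sits directly on a reacting atom, the one that takes up the new bond to C6. Each product is an allenyl sulfone: S8 holds its group and two double-bonded oxygens, and is attached at C6 to the allene C6, C4, C9, with the two methyl groups on C9.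

All barriers here are electronic energies in the gas phase; each structure is the one optimised at B3LYP-D3(BJ)/def2-SVP, whatever the level of its energy; two barriers that lie 1.0 kcal/mol or less apart count as too close to call; the two barriers have the same kind of zero: the reactant at its lowest located minimum. At B3LYP-D3(BJ)/def2-SVP the calculation gives 30.8 kcal/mol for the ethyl member and 29.3 kcal/mol for the methoxymethyl member: the two lie 1.5 kcal/mol apart, and the methoxymethyl member has the lower barrier. The ethyl member comes to a barrier of 24.0 kcal/mol at B3LYP-D3(BJ)/def2-TZVP, the methoxymethyl member to one of 22.5 kcal/mol; the gap is 1.5 kcal/mol, and the lower barrier is the methoxymethyl member's. With the change of level the ethyl member's barrier moves by -6.8 kcal/mol and the methoxymethyl member's by -6.8 kcal/mol: taken as the methoxymethyl member's barrier less the ethyl member's, the gap is -1.5 kcal/mol before the change and after, the same to the tenth. Taking the counted pairs of the class together, 39 pairs of 33 reactions, barriers move by 6.1 kcal/mol in the median, gaps by 0.4 kcal/mol, each taken without its sign; in eight of ten pairs the gap moves by 1.0 kcal/mol at most; where the gap is called at B3LYP-D3(BJ)/def2-SVP, in 13 pairs, the order holds at B3LYP-D3(BJ)/def2-TZVP in 7, turns in none and is too close to call in 6; this pair is one of those counted. If a further pair of this class is in question, the gap at B3LYP-D3(BJ)/def2-SVP carries over to B3LYP-D3(BJ)/def2-TZVP as it is, within 1.0 kcal/mol in eight cases of ten; a barrier by itself moves by 6.1 kcal/mol in the median, at least twice as far as a gap (0.4 kcal/mol); these numbers leave aside how near either level comes to the truth. This pair's gap moves by 0.0 kcal/mol, within the allowance of 1.0 kcal/mol; the order of the two holds, with the methoxymethyl member the lower at B3LYP-D3(BJ)/def2-SVP as at B3LYP-D3(BJ)/def2-TZVP.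

How often such an estimate holds was counted on some computed cases of the class; for further cases it may hold less often.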